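How high is the barrier of the step `C[C:1]([CH3:2])=[C:9](C)[CH-:3][N+:4]#[C:10]CC#N>>C[C:1](=[CH2:2])/[C:9](C)=[CH:3]\[N:4]=[CH:10]\CC#N`, and what happens to that number when the kind of energy or the level of theory changes?

Answer. The bond H2-C10 has to form and the bond H2-C2 has to break. C2 is a methyl carbon on C1. C10 is the carbon triple-bonded to N4, which bears the formal positive charge, and C10 also carries a methylene group with the cyano group on it. C3 bears the formal negative charge. The atoms C2, C1, C9, C3, N4 and C10 make up a chain, and H2 travels from one end of it to the other. The drawn bonds of the chain change in the same step: C2-C1 rises to a double bond, C9-C3 rises to a double bond, C1-C9 drops to a single bond, and N4-C10 drops from a triple to a double bond. As drawn, from left to right, this step is a [1,6] shift of hydrogen from a methyl group, cis to the dipole on the far carbon of the vinyl group, to the nitrile carbon of a C-vinyl nitrile ylide, giving a 2-azatriene.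

Three questions are open. How high does the saddle point stand above the reactant? How does that number move from one kind of energy to the next? And how does it move when other levels are applied to the same geometries?

For all that comes now, unless the sentence names something else, read every energy as electronic energy at ωB97M-V/def2-TZVP on geometries from B3LYP-D3(BJ)/def2-SVP in the gas phase and every barrier as measured from the reactant at its lowest located minimum. On this footing the step has a barrier of 17.3 kcal/mol at ωB97M-V/def2-TZVP//B3LYP-D3(BJ)/def2-SVP in the gas phase, in electronic energy, above the reactant at its lowest located minimum.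

Zero-point energy comes first, and with it the step has a barrier of 14.9 kcal/mol at ωB97M-V/def2-TZVP//B3LYP-D3(BJ)/def2-SVP in the gas phase, in electronic energy with zero-point energy, above the reactant at its lowest located minimum. As a shift, the barrier, counted from the reactant at its lowest located minimum, falls by 2.4 kcal/mol when electronic energy with zero-point energy takes the place of electronic energy at B3LYP-D3(BJ)/def2-SVP in the gas phase.

The enthalpy of activation is the difference in enthalpy between the saddle point and the reactant, which takes in the zero-point energy and the thermal terms at the chosen temperature. In enthalpy the step has a barrier of 14.0 kcal/mol at ωB97M-V/def2-TZVP//B3LYP-D3(BJ)/def2-SVP in the gas phase, in enthalpy, above the reactant at its lowest located minimum. As a shift, the barrier, counted from the reactant at its lowest located minimum, falls by 3.3 kcal/mol when enthalpy takes the place of electronic energy at B3LYP-D3(BJ)/def2-SVP in the gas phase.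

Harmonic free energy comes next, with a barrier of 16.2 kcal/mol at ωB97M-V/def2-TZVP//B3LYP-D3(BJ)/def2-SVP in the gas phase, in free energy (harmonic, 1 atm), above the reactant at its lowest located minimum for one standard state and a barrier of 16.2 kcal/mol at ωB97M-V/def2-TZVP//B3LYP-D3(BJ)/def2-SVP in the gas phase, in free energy (harmonic, 1 M), above the reactant at its lowest located minimum for the other. With the low modes after Grimme, the pair is a barrier of 15.9 kcal/mol at ωB97M-V/def2-TZVP//B3LYP-D3(BJ)/def2-SVP in the gas phase, in free energy (low modes after Grimme, 1 atm), above the reactant at its lowest located minimum and a barrier of 15.9 kcal/mol at ωB97M-V/def2-TZVP//B3LYP-D3(BJ)/def2-SVP in the gas phase, in free energy (low modes after Grimme, 1 M), above the reactant at its lowest located minimum. As a shift, the barrier, counted from the reactant at its lowest located minimum, falls by 1.4 kcal/mol when free energy (low modes after Grimme, 1 atm) takes the place of electronic energy at B3LYP-D3(BJ)/def2-SVP in the gas phase. For the other standard state, the barrier, counted from the reactant at its lowest located minimum, falls by 1.4 kcal/mol when free energy (low modes after Grimme, 1 M) takes the place of electronic energy at B3LYP-D3(BJ)/def2-SVP in the gas phase.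

Now the level of theory: level after level on the same structures (the saddle point and the minima on both sides, from B3LYP-D3(BJ)/def2-SVP), the barrier in electronic energy above the reactant at its lowest located minimum in the gas phase reads 13.9 kcal/mol at B3LYP-D3(BJ)/def2-SVP, 12.5 kcal/mol at PBE0-D3(BJ)/def2-SVP, 14.6 kcal/mol at ωB97X-D/def2-SVP, 16.3 kcal/mol at ωB97X-D/def2-TZVP and 17.3 kcal/mol at ωB97M-V/def2-TZVP. One by one, with B3LYP-D3(BJ)/def2-SVP as the reference, PBE0-D3(BJ)/def2-SVP//B3LYP-D3(BJ)/def2-SVP gives a barrier, counted from the reactant at its lowest located minimum, that is 1.4 kcal/mol lower, in electronic energy in the gas phase. Next, with B3LYP-D3(BJ)/def2-SVP as the reference, ωB97X-D/def2-SVP//B3LYP-D3(BJ)/def2-SVP moves the barrier, counted from the reactant at its lowest located minimum, by no more than 0.7 kcal/mol, in electronic energy in the gas phase: the two values count as about the same. Then, with B3LYP-D3(BJ)/def2-SVP as the reference, ωB97X-D/def2-TZVP//B3LYP-D3(BJ)/def2-SVP gives a barrier, counted from the reactant at its lowest located minimum, that is 2.4 kcal/mol higher, in electronic energy in the gas phase.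

The step leads on to the product. It has a reaction energy of -18.9 kcal/mol at B3LYP-D3(BJ)/def2-SVP in the gas phase, in electronic energy, between the minima at the two ends of the path. It also has a reaction energy of -23.6 kcal/mol at ωB97M-V/def2-TZVP//B3LYP-D3(BJ)/def2-SVP in the gas phase, in electronic energy, between the minima at the two ends of the path.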